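A: In `O=C(/C=C/c1cn([C@H](/C=C/c2ccccc2)Cc2n[cH:3][cH:4]s2)nn1)NO.[CH3:6]>>O=C(/C=C/c1cn([C@H](/C=C/c2ccccc2)CC2=N[C@@H:3]([CH3:6])[CH:4]S2)nn1)NO`, the substrate's ring holds one nitrogen and one sulfur. C3 is the ring carbon bonded to the nitrogen, and C4 is the ring carbon bonded to the sulfur. Each of them carries one hydrogen. The methyl radical brings C6. The calculation used OrbMol v2, a neural network potential.

B: Which bonds change?

A: C3-C6 forms, and C3-C4 drops to a single bond. In the product, C3 carries the methyl group and the unpaired electron sits on C4.

The drawing shows an addition of a small carbon radical to a carbon of a five-membered aromatic ring.

B: What would one expect from these structures?

A: The forecaster reasoned that the main cost would be the lost aromatic stabilization of the ring. It judged that this ring would be only moderately aromatic. The forecaster assumed that the triazole, the hydroxamic acid group and the styryl group would hardly affect the barrier. The forecaster expected an exothermic addition with an early transition state. There the forming bond should be long, and C3 should be only slightly pyramidalized.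

B: What does the saddle point show for the forming bond?

A: The optimised structure has a C3-C6 distance of 2.16 Å at the transition state. The forecast of 2.29 Å for C3-C6 was 0.13 Å too long, which counts as a hit.

B: And the ring bond?

A: The three pictures show a C3-C4 distance of 1.36 Å at the reactant end of the path, a C3-C4 distance of 1.39 Å at the transition state and a C3-C4 distance of 1.50 Å at the product end of the path.

B: How high is the climb?

A: Numbers mean electronic energy, gas phase, with barriers from the separated molecules, where nothing else is named. The calculation finds an 8.5 kcal/mol barrier. Only one starting conformer was followed. The blind forecast of 9.0 kcal/mol for the barrier was 0.5 kcal/mol too high, which counts as a hit. The energy of the separated reactants was raised by four tenths of a kcal/mol, a correction fitted to DFT for this class.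

B: And the product side?

A: For the step as drawn, the computed value is a reaction energy of -19.4 kcal/mol, between the separate, relaxed molecules of the two sides. The potential stands in for ωB97M-V/def2-TZVPD.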